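`O=C(c1cc[c:9]([C:5](=O)[N:2]=[N+:7]=[N-:1])cc1)C(F)(F)F`

A: In the drawn reactant, the ring carbon C9 carries the carbonyl carbon C5. C5 also holds an oxygen and N2, and N2 begins the azide chain that runs on through N7 to N1. Para to C9 on the same ring stands a second carbonyl carbon, and that one bears a trifluoromethyl group.

B: And what becomes of the azide chain?

A: The step as drawn is `O=C(c1cc[c:9]([C:5](=O)[N:2]=[N+:7]=[N-:1])cc1)C(F)(F)F>>[N:1]#[N:7].O=C(c1cc[c:9]([N:2]=[C:5]=O)cc1)C(F)(F)F`.

B: The step drawn here, read from left to right, is a Curtius rearrangement.

A: Read the bonds off the two sides. C9-N2 forms, C9-C5 breaks and N2-N7 breaks. C5-N2 rises to a double bond. N1 and N7 leave as `N#N`, and the second carbonyl group stays in place on the ring of `O=C=Nc1ccc(C(=O)C(F)(F)F)cc1`.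

B: Where were the structures found?

A: The saddle point and the minima on both sides were optimised at B3LYP-D3(BJ)/def2-SVP in gas phase. Every other level is a single point on those geometries.

B: What is open, then? How high is the barrier at each level, and how far does each number stand from the one at the geometry's own level?

A: The level is B3LYP-D3(BJ)/def2-SVP in the gas phase and the energies are given in electronic energy, unless something else is named; a barrier is counted from the reactant at its lowest located minimum. Take the shifts ahead of the barriers, and begin with a change of basis set alone. Set against B3LYP-D3(BJ)/def2-SVP, B3LYP-D3(BJ)/6-31G(d)//B3LYP-D3(BJ)/def2-SVP lowers the barrier, counted from the reactant at its lowest located minimum, by 5.2 kcal/mol, both in electronic energy in the gas phase.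

B: And a new functional on that same basis set?

A: Set against B3LYP-D3(BJ)/def2-SVP, M06-2X/6-31G(d)//B3LYP-D3(BJ)/def2-SVP lowers the barrier, counted from the reactant at its lowest located minimum, by 3.1 kcal/mol, both in electronic energy in the gas phase. For the other basis set with that functional, set against B3LYP-D3(BJ)/def2-SVP, M06-2X/def2-TZVP//B3LYP-D3(BJ)/def2-SVP lowers the barrier, counted from the reactant at its lowest located minimum, by 4.9 kcal/mol, both in electronic energy in the gas phase.

B: What about the third functional?

A: On the basis set of the geometry, set against B3LYP-D3(BJ)/def2-SVP, PBE0-D3(BJ)/def2-SVP//B3LYP-D3(BJ)/def2-SVP raises the barrier, counted from the reactant at its lowest located minimum, by 4.9 kcal/mol, both in electronic energy in the gas phase. On the remaining basis set, set against B3LYP-D3(BJ)/def2-SVP, PBE0-D3(BJ)/def2-TZVP//B3LYP-D3(BJ)/def2-SVP lowers the barrier, counted from the reactant at its lowest located minimum, by 1.8 kcal/mol, both in electronic energy in the gas phase.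

B: Now the barriers themselves, in that order of levels.

A: On the geometries optimised at B3LYP-D3(BJ)/def2-SVP, the saddle point's and those of the minima on both sides, the barrier in electronic energy above the reactant at its lowest located minimum in the gas phase comes to 40.9 kcal/mol at B3LYP-D3(BJ)/def2-SVP, 35.7 kcal/mol at B3LYP-D3(BJ)/6-31G(d), 37.8 kcal/mol at M06-2X/6-31G(d), 36.0 kcal/mol at M06-2X/def2-TZVP, 45.9 kcal/mol at PBE0-D3(BJ)/def2-SVP and 39.1 kcal/mol at PBE0-D3(BJ)/def2-TZVP.

B: And the two sides of the step, taken in the same order?

A: The calculation puts the step at a reaction energy of -46.0 kcal/mol in electronic energy between the separate, relaxed molecules of the two sides at B3LYP-D3(BJ)/def2-SVP in the gas phase, and next comes a reaction energy of -46.1 kcal/mol in electronic energy between the separate, relaxed molecules of the two sides at B3LYP-D3(BJ)/6-31G(d)//B3LYP-D3(BJ)/def2-SVP in the gas phase. The second functional brings a reaction energy of -50.9 kcal/mol in electronic energy between the separate, relaxed molecules of the two sides at M06-2X/6-31G(d)//B3LYP-D3(BJ)/def2-SVP in the gas phase and a reaction energy of -54.6 kcal/mol in electronic energy between the separate, relaxed molecules of the two sides at M06-2X/def2-TZVP//B3LYP-D3(BJ)/def2-SVP in the gas phase. The third functional brings a reaction energy of -42.1 kcal/mol in electronic energy between the separate, relaxed molecules of the two sides at PBE0-D3(BJ)/def2-SVP//B3LYP-D3(BJ)/def2-SVP in the gas phase and a reaction energy of -45.9 kcal/mol in electronic energy between the separate, relaxed molecules of the two sides at PBE0-D3(BJ)/def2-TZVP//B3LYP-D3(BJ)/def2-SVP in the gas phase.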